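What is the barrier of this step, and how does its value move with the kind of energy, the level of theory and the medium?

In `C[CH:4]=[N+:9]=[N-:8].COC(=O)[CH:3]=[C:6](C)C>>COC(=O)[C@@H:3]1[C@@H:4](C)[N:9]=[N:8][C:6]1(C)C`, C4 bears a methyl group, C3 the ester group and C6 two methyl groups. Two bonds form, C4-C3 and N8-C6; C3-C6 and C4-N9 each drop to a single bond, so a ring of C3, C4, N9, N8 and C6 closes. The step drawn here, read from left to right, is a 1,3-dipolar cycloaddition of a diazo compound to an alkene.

The forecaster expected the ester group on C3 to help the dipole add. It reasoned that bonding C4 to the ester-bearing C3 would leave the dipole carbon's preference for the more electrophilic end unused. The forecaster expected a further cost from the two methyl groups on C6 and from the methyl on C4 meeting the ester on C3. The forecaster concluded that the barrier should exceed that of an alkene carrying the ester alone. For the overall change, the forecaster reasoned that two pi bonds become two sigma bonds in a five-membered ring, and it expected a strongly favourable energy. It thought that lost ester conjugation and the substituents would trim that gain.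

Barriers are counted from the separated molecules; unless something else is named they are given in electronic energy, in the gas phase, at ωB97M-V/def2-TZVP//B3LYP-D3(BJ)/def2-SVP. The calculation finds a 12.4 kcal/mol barrier in electronic energy above the separated molecules at ωB97M-V/def2-TZVP//B3LYP-D3(BJ)/def2-SVP in the gas phase. The blind forecast of 17.5 kcal/mol for the barrier in electronic energy above the separated molecules at ωB97M-V/def2-TZVP//B3LYP-D3(BJ)/def2-SVP in the gas phase was 5.1 kcal/mol too high.

With zero-point energy the step has a 14.1 kcal/mol barrier in electronic energy with zero-point energy above the separated molecules at ωB97M-V/def2-TZVP//B3LYP-D3(BJ)/def2-SVP in the gas phase. Enthalpy brings a 13.2 kcal/mol barrier in enthalpy above the separated molecules at ωB97M-V/def2-TZVP//B3LYP-D3(BJ)/def2-SVP in the gas phase. Free energy brings a 27.6 kcal/mol barrier in free energy (harmonic, 1 atm) above the separated molecules at ωB97M-V/def2-TZVP//B3LYP-D3(BJ)/def2-SVP in the gas phase. The treatment of low modes after Grimme gives each vibration an entropy between that of a harmonic oscillator and that of a free rotor, closer to the rotor the softer the vibration, while zero-point energy and enthalpy stay harmonic. That treatment gives a 27.8 kcal/mol barrier in free energy (low modes after Grimme, 1 atm) above the separated molecules at ωB97M-V/def2-TZVP//B3LYP-D3(BJ)/def2-SVP in the gas phase. With the standard state changed, the two treatments come to a 25.7 kcal/mol barrier in free energy (harmonic, 1 M) above the separated molecules at ωB97M-V/def2-TZVP//B3LYP-D3(BJ)/def2-SVP in the gas phase and a 25.9 kcal/mol barrier in free energy (low modes after Grimme, 1 M) above the separated molecules at ωB97M-V/def2-TZVP//B3LYP-D3(BJ)/def2-SVP in the gas phase.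

Across levels, the barrier in electronic energy above the separated molecules in the gas phase, always with the saddle point and the minima on both sides as optimised at B3LYP-D3(BJ)/def2-SVP, comes to 9.1 kcal/mol at B3LYP-D3(BJ)/def2-SVP, 8.0 kcal/mol at B3LYP-D3(BJ)/6-31G(d), 14.1 kcal/mol at M06-2X/def2-TZVP, 15.3 kcal/mol at ωB97X-D/def2-TZVP and 12.4 kcal/mol at ωB97M-V/def2-TZVP. Set against B3LYP-D3(BJ)/def2-SVP, M06-2X/def2-TZVP//B3LYP-D3(BJ)/def2-SVP raises the barrier, counted from the separated molecules, by 5.0 kcal/mol, both in electronic energy in the gas phase, and set against B3LYP-D3(BJ)/def2-SVP, ωB97X-D/def2-TZVP//B3LYP-D3(BJ)/def2-SVP raises the barrier, counted from the separated molecules, by 6.3 kcal/mol, both in electronic energy in the gas phase.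

The solvent models come last. Going from the gas phase to a conductor-like polarizable continuum model of acetonitrile at B3LYP-D3(BJ)/def2-SVP, in electronic energy, moves the barrier, counted from the separated molecules, by 0.7 kcal/mol, which counts as about the same, and going from the gas phase to the SMD (solvation model based on density) continuum model of acetonitrile at B3LYP-D3(BJ)/def2-SVP, in electronic energy, moves the barrier, counted from the separated molecules, by 0.3 kcal/mol, which counts as about the same. Going from the gas phase to a conductor-like polarizable continuum model of toluene at B3LYP-D3(BJ)/def2-SVP, in electronic energy, moves the barrier, counted from the separated molecules, by 0.4 kcal/mol, which counts as about the same, and going from the gas phase to the SMD (solvation model based on density) continuum model of toluene at B3LYP-D3(BJ)/def2-SVP, in electronic energy, moves the barrier, counted from the separated molecules, by 0.4 kcal/mol, which counts as about the same.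

The step has a reaction energy of -26.3 kcal/mol in electronic energy between the minima at the two ends of the path at B3LYP-D3(BJ)/def2-SVP in the gas phase. The calculation reaches a reaction energy of -36.1 kcal/mol in electronic energy between the minima at the two ends of the path at ωB97M-V/def2-TZVP//B3LYP-D3(BJ)/def2-SVP in the gas phase. It also records a reaction energy of -41.6 kcal/mol in electronic energy between the separate, relaxed molecules of the two sides at ωB97M-V/def2-TZVP//B3LYP-D3(BJ)/def2-SVP in the gas phase. The blind forecast of -31.0 kcal/mol for the reaction energy in electronic energy between the separate, relaxed molecules of the two sides at ωB97M-V/def2-TZVP//B3LYP-D3(BJ)/def2-SVP in the gas phase was 10.6 kcal/mol too high.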